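The forecaster saw the two structures and the bonds that change, and it saw no number of the calculation. It had no geometry of the saddle point, no orbital energy and no charge to go on.

The step as drawn runs `COC(=O)[C:4](C(C)=O)=[N+:9]=[N-:1].COCC[C:3]#[CH:7]>>COCC[C:3]1=[CH:7][N:1]=[N:9][C@:4]1(C(C)=O)C(=O)OC`. As drawn, from left to right, this step is a 1,3-dipolar cycloaddition of a diazo compound to an alkyne. Partner A is `COC(=O)[C:4](=[N+:9]=[N-:1])C(C)=O`, which bears N1, C4 and N9, and partner B is `[CH:7]#[C:3]CCOC`, which bears C3 and C7.

What does the drawing itself give? C4 bears an ester group and an acetyl group, and it is joined to the diazo nitrogen N9, which carries N1. C3 carries a methoxyethyl chain, and C7 is the terminal alkyne carbon with its hydrogen. Two bonds form, C4-C3 and N1-C7. The product is a ring of five atoms, with a double bond between C3 and C7, another between N1 and N9, and C4 as the ring carbon that holds both the ester group and the acetyl group.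

What would somebody with only this drawing say about the barrier? The forecaster reasoned that a diazo carbon with two carbonyl groups was heavily stabilised and that the alkyne was unactivated. It thought the loss of conjugation at C4 would push the barrier up. It thought the bending of the linear alkyne would do the same. It guessed a single value for the barrier above the complex of the two partners.

And the bonds at the saddle point? The forecaster expected N1-C7 to be the shorter forming bond, since it pictured the nitrogen end attacking the open terminal carbon. It expected C4-C3 to stay the longer one, with two carbonyl groups on C4 and the chain on C3.

What would the transition state look like? The forecaster expected both forming bonds to stay stretched and the alkyne to be only partly bent. It concluded that the transition state would be central.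

How many stages does the computed path have? The path has a single stage.

How long is the carbon-carbon contact? The finished ring has C4-C3 measuring 1.50 Å at the product end of the path, and the optimised saddle point has C4-C3 measuring 2.32 Å at the transition state. The forecast of 2.35 Å for C4-C3 came out 0.03 Å too long, which counts as a hit.

The nitrogen-carbon contact comes next. The finished ring has N1-C7 measuring 1.41 Å at the product end of the path, and the saddle point has N1-C7 measuring 2.08 Å at the transition state. As to the nitrogen end, the forecast of 2.15 Å for N1-C7 came out 0.07 Å too long, which counts as a hit.

How far have the bonds come on the way to the ring? By bond order is meant the Wiberg bond order in the IAO basis, by charge the IAO charge, at B3LYP-D3(BJ)/def2-SVP. The saddle point has a bond order of 0.26 for C4-C3 at the transition state and a bond order of 0.37 for N1-C7. The bonds of the two partners stand at a bond order of 1.20 for C4-N9, a bond order of 2.47 for C3-C7 and a bond order of 2.27 for N9-N1. The two forming bonds have made 30% of their change in bond order on average. The calculation assigns this structure a synchronicity of 0.89 at the transition state. The blind forecast that the transition state would be central does not hold: the saddle point is early.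

Which pair of frontier orbitals lies closer? The calculation places the HOMO of partner B at -7.0 eV at B3LYP-D3(BJ)/def2-SVP and the LUMO of partner A at -2.4 eV at B3LYP-D3(BJ)/def2-SVP. The gap from the HOMO of partner A to the LUMO of partner B at B3LYP-D3(BJ)/def2-SVP, 8.0 eV, is larger than the gap from the HOMO of partner B to the LUMO of partner A at B3LYP-D3(BJ)/def2-SVP, 4.6 eV.

Does charge pass from one partner to the other at the saddle point? The optimised structure has a net charge of -0.02 e on partner A at the transition state and a net charge of 0.02 e on partner B at the transition state.

What does it cost to bend the partners into their shapes at the saddle point? For all the energies of this path, energies are given in electronic energy at B3LYP-D3(BJ)/def2-TZVP//B3LYP-D3(BJ)/def2-SVP in the gas phase and a barrier is counted from the complex of the two partners, unless something else is named. The electronic distortion energy of partner B at B3LYP-D3(BJ)/def2-SVP in the gas phase, 15.1 kcal/mol, is smaller than that of partner A, 29.4 kcal/mol. Against this cost stands an electronic interaction energy of -27.3 kcal/mol between the two distorted partners at the transition state at B3LYP-D3(BJ)/def2-SVP in the gas phase.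

What does the whole step release? Between its two ends lies a -33.1 kcal/mol reaction energy at B3LYP-D3(BJ)/def2-TZVP//B3LYP-D3(BJ)/def2-SVP in the gas phase, in electronic energy, between the minima at the two ends of the path.

How high is the climb to the saddle point? With the saddle point and the minima on both sides kept as optimised at B3LYP-D3(BJ)/def2-SVP, the barrier in electronic energy above the complex of the two partners in the gas phase comes to 23.2 kcal/mol at B3LYP-D3(BJ)/def2-SVP, 26.8 kcal/mol at M06-2X/6-311+G(d,p), 25.0 kcal/mol at M06-2X/6-31G(d), 28.8 kcal/mol at ωB97X-D/def2-TZVP and 25.4 kcal/mol at B3LYP-D3(BJ)/def2-TZVP. The blind forecast of 19.0 kcal/mol for the barrier in electronic energy above the complex of the two partners at B3LYP-D3(BJ)/def2-TZVP//B3LYP-D3(BJ)/def2-SVP in the gas phase came out 6.4 kcal/mol too low. With the geometries unchanged, a better level, ωB97M-V/def2-TZVP, gives this step a reaction energy of -42.2 kcal/mol.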